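The case begins with what sits on the reacting atoms. In one reactant, `CC[C:4]#[N+:7][N-:6]C`, an ethyl group sits on C4 and a methyl group on N6, and N7 stands between these two atoms with no substituent of its own. As drawn, N7 carries a formal positive charge and N6 a formal negative charge, and C4 is tied to N7 by a triple bond. In the other reactant, `COB(OC)[C:1]#[CH:5]`, a boron atom with two methoxy groups sits on C1, a single hydrogen atom sits on C5, and C1 and C5 are tied to each other by a triple bond. The step as drawn is `CC[C:4]#[N+:7][N-:6]C.COB(OC)[C:1]#[CH:5]>>CC[c:4]1[n:7][n:6](C)[c:1](B(OC)OC)[cH:5]1`.

As drawn, from left to right, this step is a 1,3-dipolar cycloaddition of a nitrile imine to an alkyne.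

Two bonds form, C4-C5 and N6-C1. The product as drawn, `CC[c:4]1[cH:5][c:1](B(OC)OC)[n:6](C)[n:7]1`, holds a five-membered ring. Its ring atoms are C4, N7, N6, C1 and C5, in that sequence, and the ethyl group, the methyl group, the boron atom and the hydrogen atom stay on the atoms that carried them. C4-N7 and C5-C1 are drawn as triple bonds in the reactants and as ring bonds in the product. The drawing alone leaves open how high the barrier is, where the transition state lies and in what order the two new bonds take shape.

For the discussion below, unless the sentence names something else, read every energy as electronic energy at B3LYP-D3(BJ)/def2-SVP in the gas phase and every barrier as measured from the complex of the two partners, and charges are IAO charges and bond orders are Wiberg bond orders in the IAO basis. The atoms to watch are C4 and C5, and then N6 and C1. 1% of the way along the stretch of the path in which the bonds change, the electronic energy at B3LYP-D3(BJ)/def2-SVP in the gas phase lies 3.7 kcal/mol above the complex of the two partners; C4-C5 measures 2.49 Å (bond order 0.11), N6-C1 measures 2.72 Å (0.06).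

How high is the barrier? The calculation arrives at a barrier of 4.8 kcal/mol at B3LYP-D3(BJ)/def2-SVP in the gas phase, in electronic energy, above the complex of the two partners. Beside this value stands a barrier of 7.0 kcal/mol at ωB97M-V/def2-TZVP//B3LYP-D3(BJ)/def2-SVP in the gas phase, in electronic energy, above the complex of the two partners.

Where does the transition state lie? The transition state lies at 13% of the stretch of the path in which the bonds change. How far have the bond changes come at that structure? Judged by how far the bond changes have come at the transition state, 12% on average (under 40% early, over 60% late), the transition state is early; the per cent of the stretch says where it lies on the way, which is another measure.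

Do C4-C5 and N6-C1 change together or one after the other? Along the path C4-C5 changes before N6-C1. C4-C5 reaches half of its change at 33% of the stretch of the path in which the bonds change, and N6-C1 reaches half of its change at 63% of that stretch. Along the path the bonds change in one stage.

Further along the stretch, the atoms to look at are again C4, C5, N6 and C1. 74% of the way along the stretch of the path in which the bonds change, the electronic energy at B3LYP-D3(BJ)/def2-SVP in the gas phase lies 42.6 kcal/mol below the complex of the two partners; C4-C5 measures 1.47 Å (bond order 1.12), N6-C1 measures 1.87 Å (0.79). The path goes on beyond the point at 74% of that stretch: the energy there is still 58.2 kcal/mol above the minimum at the product end of the path. The computed step has a -100.8 kcal/mol reaction energy at B3LYP-D3(BJ)/def2-SVP in the gas phase, in electronic energy, between the minima at the two ends of the path.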